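`[N-:1]=[N+:9]=[O:5].C[C:2](C1CCC1)=[CH2:7]`

Both reactions start from `[N-:1]=[N+:9]=[O:5]`, and both join it to a carbon-carbon double bond, C7-C2, that carries a methylene end at C7 and a methyl group on C2. Its terminal oxygen O5 bonds to C7, and its terminal nitrogen N1 bonds to C2. Two bonds form, O5-C7 and N1-C2, and the product ring holds five atoms: C2, N1, N9, O5 and C7. C7-C2 drops to a single bond, and O5-N9 drops to a single bond as well.

One group differs. The cyclobutyl member runs as `[N-:1]=[N+:9]=[O:5].C[C:2](C1CCC1)=[CH2:7]>>C[C@:2]1(C2CCC2)[N:1]=[N:9][O:5][CH2:7]1`. The tert-butoxycarbonyl member runs as `[N-:1]=[N+:9]=[O:5].CC(C)(C)OC(=O)[C:2](C)=[CH2:7]>>CC(C)(C)OC(=O)[C@@:2]1(C)[N:1]=[N:9][O:5][CH2:7]1`. The varied group sits directly on C2, an atom that takes on a new bond in the step. What does this exchange do to the barrier? What happens at N1-C2, on the carbon that carries the group, and at O5-C7, on the other end of the double bond? Where does each step end?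

The barrier comes first. What follows is electronic energy at ωB97M-V/def2-TZVP on geometries from B3LYP-D3(BJ)/def2-SVP in the gas phase, with each barrier counted from the separated molecules, wherever nothing else is named. Going from the tert-butoxycarbonyl member to the cyclobutyl member raises the barrier in electronic energy above the separated molecules at ωB97M-V/def2-TZVP//B3LYP-D3(BJ)/def2-SVP in the gas phase by 1.7 kcal/mol, from 28.1 kcal/mol to 29.8 kcal/mol.

How far have the bonds come at each transition state? Bond orders are Wiberg bond orders in the IAO basis, at B3LYP-D3(BJ)/def2-SVP. The carbon that carries the changed group is C2, and N1-C2 is the bond to ask about next. For that bond and for the mean of the pair, the two members are about the same in the mean share of their change in bond order that the two forming bonds have made and the share of its change in bond order that N1-C2 has made, all at the transition state.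

The other forming bond stands at the methylene end. O5-C7 has made 43% of its change in bond order at the transition state of the tert-butoxycarbonyl member, while O5-C7 has made 38% of its change in bond order at the transition state of the cyclobutyl member.

How evenly do the two forming bonds develop? The synchronicity at the transition state of the cyclobutyl member, 0.93, is smaller than that at the transition state of the tert-butoxycarbonyl member, 0.99.

Where on the path does the saddle point lie? The transition state is central in both members.

Where does each step end? The reaction energy in electronic energy between the separate, relaxed molecules of the two sides at ωB97M-V/def2-TZVP//B3LYP-D3(BJ)/def2-SVP in the gas phase for the cyclobutyl member, -13.2 kcal/mol, is lower than that for the tert-butoxycarbonyl member, -8.9 kcal/mol.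

How do the two barriers look at the level that supplied the geometries? The barrier in electronic energy above the separated molecules at B3LYP-D3(BJ)/def2-SVP in the gas phase for the tert-butoxycarbonyl member, 23.4 kcal/mol, and that for the cyclobutyl member, 24.3 kcal/mol, are about the same.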